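Look at the groups on the reacting atoms in `CCS[CH:5]=[CH2:9].FC(F)(F)[C:8](=[O:6])[O:10][OH:3]>>CCS[C@@H:5]1[CH2:9][O:3]1.FC(F)(F)[C:8]([OH:6])=[O:10]`. The step drawn here, read from left to right, is an epoxidation of an alkene by a peracid (the Prilezhaev reaction). What do you have on the left? The first molecule is `[CH2:9]=[CH:5]SCC`, with a carbon-carbon double bond between C5 and C9. C5 bears one hydrogen and a sulfur atom that carries an ethyl group, and C9 is a methylene end with two hydrogens. The second molecule is the peracid `[O:6]=[C:8]([O:10][OH:3])C(F)(F)F`. Its carbon C8 bears a trifluoromethyl group, has a double bond to O6 and a single bond to O10. O10 is joined to O3, and O3 bears H3.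

Which bonds must change? Take O3 and look at what it is attached to on each side of the arrow. The O3-O10 bond breaks, and the O3-H3 bond breaks as well. On the alkene side, the C5-O3 bond forms and the C9-O3 bond forms, while C9-C5 drops to a single bond. And where does H3 go? It goes to O6: the H3-O6 bond forms. At C8, you see C8-O6 drop to a single bond and O10-C8 rise to a double bond. You can count three bonds that form and two that break.

What is new on the right? In `CCS[C@@H:5]1[CH2:9][O:3]1`, C5, C9 and O3 make up a three-membered ring, and C5 bears the ethyl-carrying sulfur and one hydrogen. In `[O:10]=[C:8]([OH:6])C(F)(F)F`, O6 bears the former H3, and O10 is the doubly bound oxygen on C8. The geometries come from B3LYP-D3(BJ)/def2-SVP; the barriers, electronic energies in the gas phase, count from the separated molecules. This step's barrier is 17.2 kcal/mol at M06-2X/def2-TZVP and 14.3 kcal/mol at ωB97M-V/def2-TZVP: it moves by -2.9 kcal/mol. That move has a median of -3.9 kcal/mol in its class (176 steps computed alike) and runs from -4.4 kcal/mol to -3.1 kcal/mol in eight of ten: this step lies over the upper end of that span. The barrier at M06-2X/def2-TZVP with the class's median added came within 0.8 kcal/mol of the barrier at ωB97M-V/def2-TZVP in eight of ten or more of these steps: allow for as much on a next step of the class. On this step itself 17.2 kcal/mol with the median added gives 13.3 kcal/mol, 1.0 kcal/mol from the 14.3 kcal/mol at ωB97M-V/def2-TZVP: outside that allowance; taken as it is, the barrier at M06-2X/def2-TZVP misses that at ωB97M-V/def2-TZVP by 2.9 kcal/mol; this step is itself among the 176 steps counted.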